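Bonds to make and break in `C[Si](C)(C)[C@@H:9]1[C:6](=O)[CH:2]=[C:5]1C(F)F>>C[Si](C)(C)/[CH:9]=[C:5](\C(F)F)[CH:2]=[C:6]=O`: C6-C9 breaks, C2-C5 drops to a single bond, C6-C2 rises to a double bond, and C5-C9 rises to a double bond. The step drawn here, read from left to right, is an electrocyclic ring opening of a cyclobutenone to a vinylketene.

Reactant to begin with. It is a four-membered ring ketone with one ring double bond, and all four ring members are carbon. Going round the labelled structure, C9 is bonded to C6, C6 to C2, C2 to C5, and C5 back to C9. C6 is the carbonyl carbon, with its oxygen outside the ring. C2 and C5 share the ring double bond. C2 bears one hydrogen. C5 bears the difluoromethyl group. C9 is the saturated ring carbon, a stereocentre as drawn, and it bears one hydrogen and the trimethylsilyl group. The silyl group and the difluoromethyl group therefore stand on neighbouring ring atoms, C9 and C5, and the silyl-bearing carbon C9 is also the direct neighbour of the carbonyl carbon C6.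

Now the product. The ring is gone and the same atoms form an open chain. Reading along it, the silicon sits on C9, C9 is doubly bonded to C5, C5 is singly bonded to C2, C2 is doubly bonded to C6, and C6 is doubly bonded to oxygen. C6 thus carries two double bonds, the ketene unit of the vinylketene. C5 still bears the difluoromethyl group, C9 still bears the trimethylsilyl group and its hydrogen, and C2 keeps its hydrogen. The stereocentre at C9 has given way to an alkene carbon, and the C5-C9 double bond is drawn with a defined geometry.

One molecule goes in and one comes out, with every atom kept. C6-C9 is the sole bond that breaks, nothing forms between atoms that were apart, and the other three bonds on the list join the same atoms at both ends. The carbon-oxygen bond is drawn double on both sides. What remains to ask is where the saddle point of this step lies on the path from reactant to product.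

Counted from the minimum at the reactant end of the path, the energies are electronic, at B3LYP-D3(BJ)/def2-SVP in the gas phase; how far a bond has come is measured by the share made of its change in Wiberg bond order from end to end of the path. 26.1 kcal/mol up to the saddle point, -1.0 kcal/mol from end to end of the path. The saddle point has C6-C9 at 2.10 Å (bond order 0.44). The 632 steps of its class, computed alike, have a median of 59% for how far the breaking bond has come at the saddle point, and eight of ten lie between 56% and 63%; here it is 55%: this step lies at the lower edge of that span, within a point of its end. These steps split at their median reaction energy, -1.5 kcal/mol: the half with the lower reaction energies has its saddle points at a median of 58%, the other half at 60%: in this class the bonds have come less far at the saddle points of the steps with the lower reaction energies; this step is of the half with the higher reaction energies. Beside two other classes computed alike, from the most downhill on, each with its median reaction energy and the median of how far the bonds have come at its saddle points: 405 steps of the kind a 1,3-dipolar cycloaddition of a sulfine (a thiocarbonyl oxide) to an alkyne: -57.5 kcal/mol, 30%; 90 steps of the kind a Wolff rearrangement: -23.2 kcal/mol, 40%; this step's own class, 632 steps: -1.5 kcal/mol, 59%. A next step of this step's class has 4 points to allow for around the class's median: eight of ten or more of its steps keep within that; less far the lower that next step's reaction energy. At the more reliable ωB97M-V/def2-TZVP the median reaction energy for the 1,3-dipolar cycloaddition of a sulfine to an alkyne would be about -50 kcal/mol in place of -57.5 kcal/mol. At ωB97M-V/def2-TZVP the median reaction energy for the Wolff rearrangement would be about -33 kcal/mol in place of -23.2 kcal/mol.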